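Step to keep for later: `[H]/N=C(/[N:8]=[N:2]/[H])[CH:5]([NH2:7])[CH2:1]O>>[H]/N=C([N:8]([NH2:2])[CH2:1]O)\[CH:5]=[N:7]\[H]`. The forecaster pictured a group transfer here. C1 would leave C5 and attach to N8, while H7 would pass from N7 to N2.

Reading the drawing: in the reactant C5 carries both N7 and C1, C1 carries the hydroxyl group, and N8 sits on the carbon next to C5. Two bonds form, C1-N8 and N2-H7, and two break, C5-C1 and N7-H7. As drawn, C5-N7 rises to a double bond and N8-N2 drops to a single bond.

The forecaster reasoned that this migration of a saturated carbon from carbon to nitrogen would be costly. The forecaster argued that the carbon-carbon bond would have to stretch before the new carbon-nitrogen bond could compensate. It expected the hydroxyl group on C1 to give only slight stabilization. The forecaster thought the hydrogen shift would help by delivering electrons into the azo group as the carbon arrived. It reasoned that the two events would reinforce each other, and it expected a lower barrier than for a bare alkyl shift. The forecaster expected C5-C1 to be clearly stretched at the transition state. The forecaster expected N2-H7 to be quite long there. The forecaster expected the geometry as a whole to sit near the middle of the path.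

Now the height of the step. What follows is electronic energy at ωB97M-V/def2-TZVP on geometries from B3LYP-D3(BJ)/def2-SVP in the gas phase wherever nothing else is named, with each barrier counted from the minimum at the reactant end of the path. The calculation gives a 73.2 kcal/mol barrier in electronic energy above the minimum at the reactant end of the path at ωB97M-V/def2-TZVP//B3LYP-D3(BJ)/def2-SVP in the gas phase. The blind forecast of 57.0 kcal/mol for the barrier in electronic energy above the minimum at the reactant end of the path at ωB97M-V/def2-TZVP//B3LYP-D3(BJ)/def2-SVP in the gas phase was 16.2 kcal/mol too low. The whole step carries a reaction energy of -7.1 kcal/mol in electronic energy between the minima at the two ends of the path at ωB97M-V/def2-TZVP//B3LYP-D3(BJ)/def2-SVP in the gas phase.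

On to the geometry. The reacting atoms form a ring of six atoms at the transition state: N2, H7, N7, C5, C1 and N8. For the carbon-carbon bond, the path starts with C5-C1 measuring 1.55 Å at the reactant end of the path and reaches C5-C1 measuring 2.74 Å at the transition state. The forecast of 2.15 Å for C5-C1 was 0.59 Å too short. On the hydrogen side the target is N2-H7 measuring 1.02 Å at the product end of the path, set against N2-H7 measuring 1.63 Å at the transition state. The forecast of 1.30 Å for N2-H7 was 0.33 Å too short. H7 starts on N7, with N7-H7 measuring 1.02 Å at the reactant end of the path and then N7-H7 measuring 1.08 Å at the transition state. C1 lands on N8 with C1-N8 measuring 2.24 Å and then C1-N8 measuring 1.46 Å at the product end of the path.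

Next, how far each bond has come. One convention for this part: by bond order is meant the Wiberg bond order in the IAO basis, by charge the IAO charge, at B3LYP-D3(BJ)/def2-SVP. The bond order of C5-C1 at the transition state, 0.11, is smaller than that of N7-H7, 0.69. The bonds between C5 and N7 and between N8 and N2 carry C5-N7 with a bond order of 1.56 at the transition state and N8-N2 with a bond order of 1.39. C5-C1 has made 90% of its change in bond order, and N7-H7 has made 24% of its change in bond order. N2-H7 has made 23% of its change in bond order, and C1-N8 has made 33% of its change in bond order. Along the path N7-H7 and N2-H7 change together. The four forming and breaking bonds have made 42% of their change in bond order on average at the transition state. The blind forecast that the transition state would be central holds: the transition state is central.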